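Student: How does the step `COc1ccc([C:4]#[CH:2])cc1.C[BH:9]C>>COc1ccc(/[CH:4]=[CH:2]/[B:9](C)C)cc1` run, and what does it cost?

Tutor: Start with the bonds that have to change. C2-B9 forms and C4-H9 forms, and B9-H9 breaks. Compare the two sides of the arrow and you see C2-C4 drawn as a triple bond on the left and as a double bond on the right. As drawn, from left to right, this step is a hydroboration of an alkyne by a free monomeric borane, boron and hydrogen adding to one side over four centres. Partner A is `[CH:2]#[C:4]c1ccc(OC)cc1`, which bears C2 and C4, and partner B is `C[BH:9]C`, which bears H9 and B9. Now look at what sits on the reacting atoms. C2 carries one hydrogen of its own. C4 carries the benzene ring, and that ring has a methoxy group at the position opposite C4. B9 carries two methyl groups besides H9. Three questions are open. What does the saddle point look like? Which partner gives up electrons? And how high is the pass between the two ends?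

Take the geometry of the saddle point. The optimised structure has C2-B9 at 1.80 Å and C4-H9 at 1.95 Å and B9-H9 at 1.24 Å at the transition state. Set beside these, the two ends of the path have B9-H9 at 1.21 Å at the reactant end of the path, C2-B9 at 1.55 Å at the product end of the path and C4-H9 at 1.10 Å. Lengths alone leave us wanting a common measure for all three bonds. By bond order is meant the Wiberg bond order in the IAO basis, by charge the IAO charge, at B3LYP-D3(BJ)/def2-SVP. On that measure, how far has each bond come? C2-B9 stands at 45% of its change in bond order at the transition state; C4-H9 stands at 9% of its change in bond order; and B9-H9 stands at 17% of its change in bond order. C2-B9 is further along than C4-H9 at the transition state, because the bond order of C2-B9 at the transition state, 0.51, is larger than that of C4-H9, 0.09. The drawn triple bond C2-C4 has a bond order of 2.26 for C2-C4 at the transition state. And where on the path does this structure lie? On average the three forming and breaking bonds stand at 24% of their change in bond order, and this is an early transition state.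

Now the electrons. Partner A has given up 0.26 e of charge at the transition state, and partner B has taken up 0.26 e of charge at the transition state. Turn to the frontier orbitals of the separate partners: the gap from the HOMO of partner B to the LUMO of partner A at B3LYP-D3(BJ)/def2-SVP, 7.6 eV, is larger than the gap from the HOMO of partner A to the LUMO of partner B at B3LYP-D3(BJ)/def2-SVP, 5.2 eV.

What about the motion across the pass? The saddle point has a single imaginary frequency of 227i cm-1, and in that mode C4-H9 makes up 81% of the stretching of the three forming and breaking bonds in the imaginary mode.

Last comes the energy. Unless something else is named, barriers are counted from the complex of the two partners and given in free energy (low modes after Grimme, 1 atm), in the gas phase, at ωB97X-D/def2-TZVP//B3LYP-D3(BJ)/def2-SVP. For the climb, the calculation gives a barrier that comes to 9.8 kcal/mol in free energy (low modes after Grimme, 1 atm) above the complex of the two partners at ωB97X-D/def2-TZVP//B3LYP-D3(BJ)/def2-SVP in the gas phase. And where does the step end? The path closes with a reaction energy that comes to -43.8 kcal/mol in free energy (low modes after Grimme, 1 atm) between the minima at the two ends of the path at ωB97X-D/def2-TZVP//B3LYP-D3(BJ)/def2-SVP in the gas phase.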